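Two molecules meet here, and what sits around their reacting atoms can be read straight off the drawings. In the nitrone `C1C[N+:9]([O-:5])=[CH:3]C1` a five-membered ring holds both N9 and C3. C3 carries one hydrogen and a ring methylene. N9 carries O5 and a ring methylene, with a formal plus charge on N9 and a formal minus charge on O5. In the alkyne `c1ccc(C[C:1]#[CH:6])nc1` the triple bond runs between C1 and C6. C6 carries a hydrogen, while C1 carries a methylene group joined to a pyridine ring at the carbon next to the ring nitrogen.

Which bonds can form? C3 and O5 are the two ends of the nitrone that take up the alkyne, and the alkyne can join them in two ways. On the path named substituted carbon at oxygen, C3-C6 and O5-C1 form, giving `[CH:6]1=[C:1](Cc2ccccn2)[O:5][N:9]2CCC[C@@H:3]12`. On the path named substituted carbon at carbon, C3-C1 and O5-C6 form, giving `[CH:6]1=[C:1](Cc2ccccn2)[C@@H:3]2CCC[N:9]2[O:5]1`. In both, C3-N9 drops to a single bond and the triple bond C1-C6 ends as a double bond. Each product is a pair of fused five-membered rings. The two differ in where the pyridylmethyl group stands: on the ring carbon bonded to oxygen, or on the ring carbon bonded to the carbon of the old ring.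

Which of the two should have the lower barrier? The forecaster reasoned that C3 would be the less accessible end of the nitrone because of its ring carbon. It reasoned that O5 would be comparatively exposed. The forecaster judged that the side chain would act as a plain alkyl group. It thought that such a group would make C6 the better partner for C3 and leave C1 to pair with O5. The forecaster expected that the path with the substituted carbon at oxygen would have the lower barrier.

Now the two barriers. The level is ωB97M-V/def2-TZVP//B3LYP-D3(BJ)/def2-SVP in the gas phase, the energies are given in electronic energy and a barrier is counted from the separated molecules, unless something else is named. The blind forecast that the substituted carbon at oxygen path would have the lower barrier does not hold: the barrier in electronic energy above the separated molecules at ωB97M-V/def2-TZVP//B3LYP-D3(BJ)/def2-SVP in the gas phase on the substituted carbon at oxygen path, 12.0 kcal/mol, and that on the substituted carbon at carbon path, 12.7 kcal/mol, are about the same.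

How is that gap to be read? The barrier in electronic energy above the separated molecules at ωB97M-V/def2-TZVP//B3LYP-D3(BJ)/def2-SVP in the gas phase of the substituted carbon at carbon path and that of the substituted carbon at oxygen path lie 0.7 kcal/mol apart, which counts as about the same. The substituted carbon at oxygen path and the substituted carbon at carbon path lie too close to name a winner.

What do the two saddle points look like? In each, the reacting atoms form a ring of five atoms. For the pairing of C3 with C6, the optimised structure has lengths of 2.15 Å for C3-C6 and 2.17 Å for O5-C1 at the transition state of the substituted carbon at oxygen path. For the pairing of C3 with C1, the computed saddle point shows lengths of 2.20 Å for C3-C1 and 2.05 Å for O5-C6 at the transition state of the substituted carbon at carbon path.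

Bond orders are Wiberg bond orders in the IAO basis and charges are IAO charges, at B3LYP-D3(BJ)/def2-SVP. How far have the new bonds come? The transition state is early in both paths. C3-C1 and O5-C6 are about equally far along at the transition state of the substituted carbon at carbon path.

Where does the charge sit at these saddle points? Start with the carbon end of the nitrone: the charge on C3 at the transition state of the substituted carbon at oxygen path, -0.03 e, and that at the transition state of the substituted carbon at carbon path, -0.04 e, are about the same. At the oxygen end, the charge on O5 at the transition state of the substituted carbon at oxygen path, -0.45 e, is more negative than that at the transition state of the substituted carbon at carbon path, -0.41 e. The alkyne carbons come next. The path that pairs C3 with C6 shows a charge of -0.28 e on C6 at the transition state of the substituted carbon at oxygen path and a charge of 0.03 e on C1. The path that pairs C3 with C1 shows a charge of -0.16 e on C6 at the transition state of the substituted carbon at carbon path and a charge of -0.11 e on C1.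

How do the two products compare? The reaction energy in electronic energy between the separate, relaxed molecules of the two sides at ωB97M-V/def2-TZVP//B3LYP-D3(BJ)/def2-SVP in the gas phase on the substituted carbon at carbon path, -49.3 kcal/mol, is higher than that on the substituted carbon at oxygen path, -51.3 kcal/mol.

And the barriers at the level of the geometries? The barrier in electronic energy above the separated molecules at B3LYP-D3(BJ)/def2-SVP in the gas phase on the substituted carbon at oxygen path, 6.5 kcal/mol, and that on the substituted carbon at carbon path, 7.2 kcal/mol, are about the same.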